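Read as drawn, the two partners of this case carry their groups in plain view. One is the nitrone `CC(=O)/[CH:2]=[N+:4](/C)[O-:1]`. An acetyl group sits on C2, C2 is doubly bonded to N4, and N4 bears a methyl group as well as O1; N4 carries the formal positive charge and O1 the formal negative one. The other is the terminal alkyne `c1coc(C[C:5]#[CH:7])n1`. Its triple bond joins C5 to C7. C5 bears a methylene group that leads to an oxazole ring, attached at the ring carbon lying between the ring oxygen and the ring nitrogen, and C7 bears a hydrogen atom.

The ends of the nitrone, C2 and O1, must each find a new partner among the two alkyne carbons, and that leaves a fork with two orientations. Each orientation closes a five-membered ring that holds O1, N4 and C2 along with C5 and C7. Two bonds form on each path. On the path named substituted carbon at carbon, C2-C5 and O1-C7 form: `CC(=O)/[CH:2]=[N+:4](/C)[O-:1].c1coc(C[C:5]#[CH:7])n1>>CC(=O)[C@@H:2]1[N:4](C)[O:1][CH:7]=[C:5]1Cc1ncco1`. The product `CC(=O)[C@H:2]1[C:5](Cc2ncco2)=[CH:7][O:1][N:4]1C` has the methylene arm on C5, bonded to the acetyl-bearing C2. On the path named substituted carbon at oxygen, C2-C7 and O1-C5 form: `CC(=O)/[CH:2]=[N+:4](/C)[O-:1].c1coc(C[C:5]#[CH:7])n1>>CC(=O)[C@@H:2]1[N:4](C)[O:1][C:5](Cc2ncco2)=[CH:7]1`. Its product `CC(=O)[C@H:2]1[CH:7]=[C:5](Cc2ncco2)[O:1][N:4]1C` has that arm on C5 again, now bonded to O1, and C7 is bonded to C2. On both paths C2-N4 drops to a single bond, and the triple bond between C5 and C7 appears as a double bond in the ring.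

The forecaster reasoned that the acetyl group would make C2 the electrophilic end of the dipole and O1 the nucleophilic end. It reasoned that the orbitals of the alkyne should have their larger lobes at the terminal carbon C7, and that C7 should pair with C2. Positive character developing at C5 was expected to be stabilised by the alkyl-type substituent there, and that should ease the carbon-oxygen bond to O1. The forecaster argued that the acetyl group and the methylene arm would become neighbours across the forming bond if C5 met C2, and that C7 should reach C2 with little hindrance. The forecaster judged that polarization and this neighbour effect would act in the same direction. The forecaster expected that the substituted carbon at oxygen path would have the lower barrier.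

Unless something else is named, barriers are counted from the separated molecules and given in electronic energy, in the gas phase, at ωB97M-V/def2-TZVP//B3LYP-D3(BJ)/def2-SVP. The blind forecast that the substituted carbon at oxygen path would have the lower barrier does not hold: the barrier in electronic energy above the separated molecules at ωB97M-V/def2-TZVP//B3LYP-D3(BJ)/def2-SVP in the gas phase on the substituted carbon at oxygen path, 9.3 kcal/mol, and that on the substituted carbon at carbon path, 9.0 kcal/mol, are about the same.

How the two saddle points are built comes next. In both transition states the reacting atoms form a ring of five atoms, and the acetyl group is s-trans: the oxygen of its carbonyl group lies on the side of its bond to C2 away from the double bond C2-N4. The calculation locates C2-C5 at 2.22 Å and O1-C7 at 2.01 Å at the transition state of the substituted carbon at carbon path. Its rival has C2-C7 at 2.16 Å and O1-C5 at 2.09 Å at the transition state of the substituted carbon at oxygen path.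

How far apart, then, are the two barriers? The barrier in electronic energy above the separated molecules at ωB97M-V/def2-TZVP//B3LYP-D3(BJ)/def2-SVP in the gas phase of the substituted carbon at carbon path and that of the substituted carbon at oxygen path lie 0.3 kcal/mol apart, which counts as about the same. The substituted carbon at carbon path and the substituted carbon at oxygen path lie too close to name a winner.

Charges and progress along the path are the next matters, and the charges are IAO charges and the bond orders are of Wiberg's kind, in the IAO basis, at B3LYP-D3(BJ)/def2-SVP. At the nitrone carbon, the charge on C2 at the transition state of the substituted carbon at oxygen path, -0.08 e, and that at the transition state of the substituted carbon at carbon path, -0.09 e, are about the same. At the oxygen end, the charge on O1 at the transition state of the substituted carbon at carbon path, -0.40 e, is more positive than that at the transition state of the substituted carbon at oxygen path, -0.43 e. The two alkyne carbons deserve a look of their own. One orientation shows C5 with a charge of -0.07 e at the transition state of the substituted carbon at carbon path and C7 with a charge of -0.14 e. The other shows C7 with a charge of -0.25 e at the transition state of the substituted carbon at oxygen path and C5 with a charge of 0.03 e.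

As for progress, the transition state is early in both paths. Within one orientation the two forming bonds can be set side by side: at the transition state of the substituted carbon at carbon path, O1-C7 and C2-C5 are about equally far along.

The two products hold the same atoms, and the arm stays on C5 in each, with C5 bonded to different ring neighbours. The reaction energy in electronic energy between the separate, relaxed molecules of the two sides at ωB97M-V/def2-TZVP//B3LYP-D3(BJ)/def2-SVP in the gas phase on the substituted carbon at oxygen path, -52.8 kcal/mol, and that on the substituted carbon at carbon path, -52.7 kcal/mol, are about the same. One pair of barriers remains, and the barrier in electronic energy above the separated molecules at B3LYP-D3(BJ)/def2-SVP in the gas phase on the substituted carbon at oxygen path, 4.9 kcal/mol, and that on the substituted carbon at carbon path, 4.2 kcal/mol, are about the same.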